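On seeing `CC(C)(C)[C:3]1=[C:7](F)[C:9](=[O:6])[C:10](=[O:8])[O:5]1>>CC(C)(C)[C:3]([C:7](F)=[C:9]=[O:6])=[O:5].[C-:10]#[O+:8]`, the forecaster thought of the atom that leaves. As drawn, from left to right, this step is a loss of carbon monoxide from a furan-2,3-dione to an alpha-oxoketene.

Read off the drawing, the ring of `CC(C)(C)[C:3]1=[C:7](F)[C:9](=[O:6])[C:10](=[O:8])[O:5]1` has five atoms: O5, C3, C7, C9 and C10. C10 carries O8 and C9 carries O6, while the tert-butyl group stands on C3 and fluorine on C7. O5-C10 and C10-C9 break, and C10 leaves with O8 as `[C-]#[O+]`. What remains is `CC(C)(C)[C:3](=[O:5])[C:7](F)=[C:9]=[O:6]`, the open chain in which O5-C3 rises to a double bond, C9-C7 rises to a double bond and C7-C3 drops to a single bond.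

The forecaster reasoned that C10-C9 would be weak because both of its carbons would be electron-poor and the bond would gain no delocalisation. It reasoned that the ester-type O5-C10 bond would keep partial double-bond character from the lone pairs of oxygen. The forecaster expected O5-C10 to be the shorter of the two at the transition state, with C10-C9 stretched further. It argued that a strong driving force would come from trading the ring for the open-chain ketene and carbon monoxide. The forecaster concluded that the transition state should stand central. The forecaster expected the loss of carbon monoxide to go readily, with a barrier to match.

The calculation locates a saddle point with a single imaginary frequency of 153i cm-1, and the path runs in one stage. How high is the climb out of the ring? Unless something else is named, an energy here is an electronic energy at PBE0-D3(BJ)/def2-TZVP on geometries from B3LYP-D3(BJ)/def2-SVP in the gas phase, and a barrier is counted from the minimum at the reactant end of the path. For this step the calculation has a 37.8 kcal/mol barrier in electronic energy above the minimum at the reactant end of the path at PBE0-D3(BJ)/def2-TZVP//B3LYP-D3(BJ)/def2-SVP in the gas phase. The blind forecast of 29.0 kcal/mol for the barrier in electronic energy above the minimum at the reactant end of the path at PBE0-D3(BJ)/def2-TZVP//B3LYP-D3(BJ)/def2-SVP in the gas phase was 8.8 kcal/mol too low. For the whole step it has a reaction energy of 29.6 kcal/mol in electronic energy between the minima at the two ends of the path at PBE0-D3(BJ)/def2-TZVP//B3LYP-D3(BJ)/def2-SVP in the gas phase. The forecast of a strong driving force does not hold at this level: in electronic energy the step is uphill.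

Now the two breaking bonds, one at a time. The path starts from an O5-C10 distance of 1.39 Å at the reactant end of the path, and the optimised saddle point has an O5-C10 distance of 2.23 Å at the transition state. The forecast of 1.85 Å for O5-C10 was 0.38 Å too short. The second bond starts from a C10-C9 distance of 1.56 Å at the reactant end of the path and arrives at a C10-C9 distance of 2.24 Å at the transition state. The forecast of 2.05 Å for C10-C9 was 0.19 Å too short.

How far has the electronic structure moved at that point? Bond orders are Wiberg bond orders in the IAO basis and charges are IAO charges, at B3LYP-D3(BJ)/def2-SVP. The two breaking bonds appear as O5-C10 with a bond order of 0.16 at the transition state and C10-C9 with a bond order of 0.24. The rest of the skeleton shows O5-C3 with a bond order of 1.67, C10-O8 with a bond order of 2.45 and C9-C7 with a bond order of 1.45. Beside these stand C7-C3 with a bond order of 1.13 and C9-O6 with a bond order of 2.02. Across the saddle point, of the stretching of the two breaking bonds in the imaginary mode, O5-C10 makes up 28%. As for the sequence, along the path O5-C10 changes before C10-C9. Measured against the product, O5-C10 has covered 85% of the way to its product bond order at the transition state, and C10-C9 has covered 73% of the way to its product bond order. On average the two breaking bonds stand at 79% of their change in bond order. The blind forecast that the transition state would be central does not hold: the transition state is late. On the same geometries the more reliable ωB97M-V/def2-TZVP gives this step a barrier of 31.2 kcal/mol and a reaction energy of +18.8 kcal/mol.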